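In `C[C@@H:7](c1cc(F)cc(F)c1)/[CH:4]=[CH:6]\[CH:3]=[CH2:1]>>C/[C:7](c1cc(F)cc(F)c1)=[CH:4]/[CH:6]=[CH:3]\[CH3:1]`, H7-C1 forms and H7-C7 breaks, and those are the two bonds that have to be made and broken. The carbon skeleton stays whole, and the remaining four bonds that change are bonds between chain carbons, which swap between single and double.

Walk along the chain as drawn. C7 carries H7, a methyl group and a difluorophenyl ring, and it is joined to C4. C4 and C6 share a double bond, C6 and C3 a single bond, and C3 and C1 a double bond, with C1 as the methylene end. The reacting part is therefore a chain of five carbons, C7, C4, C6, C3 and C1, with the hydrogen at one end and the open methylene at the other. As drawn, C7 and C3 stand cis on the C4-C6 double bond.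

Now push the arrows. H7 leaves C7 and lands on C1, which turns the methylene end into a methyl group. C7-C4 rises to a double bond. C4-C6 drops to a single bond. C6-C3 rises to a double bond. C3-C1 drops to a single bond. The product is still a diene, but a different one: its double bonds are C7-C4 and C6-C3, and it is joined directly to the ring at C7. Across C7-C4 the methyl group on C7 stands trans to C6, and across C6-C3 the atoms C4 and C1 stand cis. C7 begins as a stereocentre with four different groups on it. In the product it holds the methyl group, the ring and a double bond to C4, so the stereocentre is gone.

No structure was relaxed in a solvent: each number there rests on single points at the gas-phase geometries and is set against the gas phase; energies are electronic, at B3LYP-D3(BJ)/def2-SVP, the barrier counted from the minimum at the reactant end of the path; 0.5 kcal/mol or less counts as about the same. For H7 to get from C7 to C1, the calculation finds a barrier of 30.8 kcal/mol in the gas phase. For acetonitrile, the conductor-like model raises the barrier by 0.4 kcal/mol; SMD raises it by 0.3 kcal/mol: both count as about the same as in the gas phase. For toluene, the conductor-like model raises the barrier by 0.2 kcal/mol; SMD leaves it unchanged to the tenth of a kcal/mol: both count as about the same as in the gas phase. Acetonitrile and toluene leave the barrier about where the other does, 0.2 kcal/mol apart, both in the conductor-like model. By charge is meant the IAO charge. The named atoms are the five chain carbons C7, C4, C6, C3 and C1 and the travelling hydrogen H7, and the bonds that change at them are H7-C1, which forms, H7-C7, which breaks, and C7-C4, C6-C3, C4-C6 and C3-C1, which change in order. The named atoms bear about as much charge, whatever its sign, at the transition state as at the reactant end of the path. Take 100 steps computed alike whose named atoms bear about as much charge, signs aside, at the transition state: acetonitrile in the conductor-like model lowers the barrier in 51 of them, leaves it about the same in 33 and raises it in 16; this step is among the 33 with about the same barrier; in SMD acetonitrile leaves this step's barrier about the same.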